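Start with the drawing: `CC1(C)C[C@@:7]2(C)[N:6]=[N:1][C@@H:2]1[N:4]=[N:3]2>>CC1(C)C[C:7](C)=[N:6][N:1]=[CH:2]1.[N:4]#[N:3]`. C7 carries a methyl group and C2 a hydrogen. The ring carbon next to C2 carries two methyl groups, and a methylene links that carbon to C7. C7 and C2 are the two bridgeheads, and two azo units span them, N1-N6 and N3-N4.

What has to change? C7-N3 and N4-C2 break. C7-N6 and C2-N1 each rise to a double bond, N1-N6 drops to a single bond, and N3-N4 rises to a triple bond as dinitrogen leaves.

As drawn, from left to right, this step is a retro-Diels-Alder loss of dinitrogen from the bicyclic adduct of an azine and an alkene.

What can be said before any energy is in hand? From the structures one would expect an exothermic step. The forecaster reasoned that a very stable triple-bonded molecule would leave and that the remaining ring would gain conjugation. The forecaster pictured the leaving fragment feeling the forming triple bond as soon as the two carbon-nitrogen bonds stretched. It reasoned that this should keep the barrier down.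

How high is the saddle point, then? Barriers are counted from the reactant at its lowest located minimum; unless something else is named they are given in electronic energy, in the gas phase, at ωB97M-V/def2-TZVP//B3LYP-D3(BJ)/def2-SVP. The calculation arrives at a barrier of 12.7 kcal/mol in electronic energy above the reactant at its lowest located minimum at ωB97M-V/def2-TZVP//B3LYP-D3(BJ)/def2-SVP in the gas phase. The blind forecast of 12.0 kcal/mol for the barrier in electronic energy above the reactant at its lowest located minimum at ωB97M-V/def2-TZVP//B3LYP-D3(BJ)/def2-SVP in the gas phase came out 0.7 kcal/mol too low, which counts as a hit.

Is that the only number a sceptic needs? Zero-point energy is the vibrational energy a molecule keeps even in its lowest state, and it has to be asked what this does to the climb. Going from electronic energy to electronic energy with zero-point energy at B3LYP-D3(BJ)/def2-SVP in the gas phase lowers the barrier, counted from the reactant at its lowest located minimum, by 1.9 kcal/mol. That leaves a barrier of 10.8 kcal/mol in electronic energy with zero-point energy above the reactant at its lowest located minimum at ωB97M-V/def2-TZVP//B3LYP-D3(BJ)/def2-SVP in the gas phase.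

Thermal terms come next, with a barrier of 11.1 kcal/mol in enthalpy above the reactant at its lowest located minimum at ωB97M-V/def2-TZVP//B3LYP-D3(BJ)/def2-SVP in the gas phase. Going from electronic energy to enthalpy at B3LYP-D3(BJ)/def2-SVP in the gas phase lowers the barrier, counted from the reactant at its lowest located minimum, by 1.6 kcal/mol.

Does the barrier move again on the next rung of the ladder? The answer is a barrier of 10.5 kcal/mol in free energy (harmonic, 1 atm) above the reactant at its lowest located minimum at ωB97M-V/def2-TZVP//B3LYP-D3(BJ)/def2-SVP in the gas phase. Going from electronic energy to free energy (harmonic, 1 atm) at B3LYP-D3(BJ)/def2-SVP in the gas phase lowers the barrier, counted from the reactant at its lowest located minimum, by 2.2 kcal/mol.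

Two choices remain open to question: the treatment of low modes and the standard state. The treatment of low modes brings a barrier of 10.5 kcal/mol in free energy (low modes after Grimme, 1 atm) above the reactant at its lowest located minimum at ωB97M-V/def2-TZVP//B3LYP-D3(BJ)/def2-SVP in the gas phase. The standard state, taken alone, brings a barrier of 10.5 kcal/mol in free energy (harmonic, 1 M) above the reactant at its lowest located minimum at ωB97M-V/def2-TZVP//B3LYP-D3(BJ)/def2-SVP in the gas phase. Both choices at once leave a barrier of 10.5 kcal/mol in free energy (low modes after Grimme, 1 M) above the reactant at its lowest located minimum at ωB97M-V/def2-TZVP//B3LYP-D3(BJ)/def2-SVP in the gas phase.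

Where does the step lead? The calculation has a reaction energy in electronic energy between the minima at the two ends of the path at ωB97M-V/def2-TZVP//B3LYP-D3(BJ)/def2-SVP in the gas phase that comes to -37.7 kcal/mol. A second figure for the same two ends is a reaction energy in electronic energy between the minima at the two ends of the path at B3LYP-D3(BJ)/def2-SVP in the gas phase that comes to -35.3 kcal/mol. One question remains: what is left once the two sides are taken apart? The calculation finds a reaction energy in electronic energy between the separate, relaxed molecules of the two sides at ωB97M-V/def2-TZVP//B3LYP-D3(BJ)/def2-SVP in the gas phase that comes to -36.0 kcal/mol. The blind forecast of -55.0 kcal/mol for the reaction energy in electronic energy between the separate, relaxed molecules of the two sides at ωB97M-V/def2-TZVP//B3LYP-D3(BJ)/def2-SVP in the gas phase came out 19.0 kcal/mol too low.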